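`CC(C)/[CH:6]=[S+:7]/[O-:3].COC(=O)C[C:9]#[C:8]C`

Two bonds to make: C6-C8 forms and O3-C9 forms. In the same step C6-S7 drops to a single bond and C8-C9 drops to a double bond. Nothing gets cut off here; every atom joined at the start stays joined in the product.

Partner one is `CC(C)/[CH:6]=[S+:7]/[O-:3]`, a three-atom unit of C6, S7 and O3. C6 is doubly bonded to S7, and S7 is singly bonded to O3. S7 carries the formal plus charge and O3 the formal minus. C6 has one hydrogen and an isopropyl group, and the isopropyl group is drawn trans to O3. S7 has no substituent besides C6 and O3.

Partner two is `COC(=O)C[C:9]#[C:8]C`, a methyl ester with a triple bond in its chain, between C8 and C9. C8 carries a plain methyl group. C9 carries a methylene group, and that methylene is attached to the carbonyl carbon of the ester group. The triple bond is internal, with a substituent on each end.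

The product is `COC(=O)C[C:9]1=[C:8](C)[C@H:6](C(C)C)[S:7][O:3]1`, a neutral molecule. Its ring has five atoms: three carbons, one sulfur and one oxygen. Going round it, the order is O3, C9, C8, C6, S7 and back to O3, with the ring double bond between C8 and C9. C9 keeps the methylene and ester side chain and now also holds O3. C8 keeps its methyl group. C6 keeps its hydrogen and isopropyl group, sits between C8 and S7, and is a stereocentre, drawn as one enantiomer. S7 has just its two ring bonds.

39 reactions that we have computed ourselves make up a card of this reaction's class: each, as drawn, a 1,3-dipolar cycloaddition of a sulfine (a thiocarbonyl oxide) to an alkyne, each with a path that joins its two ends; all of them pair a thiocarbonyl S-oxide with an internal alkyne, and vary in the group trans to the oxygen on the thiocarbonyl S-oxide's hydrogen-bearing carbon and in the group on the triple bond across from the methyl group; the card was counted without this reaction, of which the same holds. Energies are electronic energies at ωB97M-V/def2-TZVP//B3LYP-D3(BJ)/def2-SVP in the gas phase; a barrier counts from the separated molecules. The card's median barrier, 21.2 kcal/mol, serves as the estimate for this reaction; eight of ten of the card's barriers lie between 17.9 kcal/mol and 24.1 kcal/mol. As an estimate for a member left out, the median of the others has a mean absolute error of 2.0 kcal/mol; for 49% of the members it lies within two kcal/mol. This reaction's barrier from the calculation itself is 20.9 kcal/mol. That lies inside the span of the card's middle eight tenths. The estimate is 0.3 kcal/mol too high; this miss is smaller than the card's mean error, 2.0 kcal/mol. At the saddle point, for C6-C8 eight of ten of the card's reactions have 2.16 Å to 2.31 Å; their median, the estimate, is 2.28 Å, and the calculation gives 2.26 Å, 0.02 Å from it; for O3-C9 eight of ten of the card's reactions have 2.09 Å to 2.28 Å; their median, the estimate, is 2.20 Å, and the calculation gives 2.19 Å, 0.01 Å from it. C6-C8 is the longer of the two forming bonds in the card's estimate and in the calculation alike. The saddle point is early, judged by how far the bond changes have come.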